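Look at the step as drawn: `CO[C:3]([CH:5]=[CH2:8])=[CH2:4].CC(=O)OC[CH:2]=[O:6]>>CO[C:3]1=[CH:5][CH2:8][C@@H:2](COC(C)=O)[O:6][CH2:4]1`. Two bonds have to form, C8-C2 and C4-O6, and none breaks outright. Now read the rest off the drawing. C5-C3 rises to a double bond. C8-C5 drops to a single bond, and so do C3-C4 and C2-O6. The methoxy group stays on C3 and the acetoxymethyl group stays on C2. Follow the atoms round, O6, C2, C8, C5, C3, C4, and you see that a ring of six closes. The step drawn here, read from left to right, is a hetero-Diels-Alder reaction of a diene with a heterodienophile. At the saddle point the six reacting atoms form a ring, and the arrangement is endo, with the acetoxymethyl group as the reference.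

So what do you want to know? How high is the barrier, and what exactly do you mean by that number? Counted from where? With which method?

What follows is electronic energy at ωB97M-V/def2-TZVP on geometries from B3LYP-D3(BJ)/def2-SVP in the gas phase, with each barrier counted from the separated molecules, wherever nothing else is named. Your first answer is a barrier that comes to 28.5 kcal/mol in electronic energy above the separated molecules at ωB97M-V/def2-TZVP//B3LYP-D3(BJ)/def2-SVP in the gas phase.

But two molecules that meet can also form a complex, and the count can start there. Is that a different number? Yes: the same saddle point gives a barrier that comes to 32.0 kcal/mol in electronic energy above the complex of the two partners at ωB97M-V/def2-TZVP//B3LYP-D3(BJ)/def2-SVP in the gas phase. How far apart do the two zeros lie on the level of the geometries? Counted from the complex of the two partners the barrier in electronic energy at B3LYP-D3(BJ)/def2-SVP in the gas phase is 5.6 kcal/mol higher than counted from the separated molecules. One caution: in a basis of this size each partner borrows the other's basis functions once the two are close, which lowers the complex and the transition state by a few kcal/mol against the separated molecules (basis-set superposition).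

Next, leave the atoms where they are and change the method alone. What comes out? One set of structures, the saddle point and the minima on both sides as optimised at B3LYP-D3(BJ)/def2-SVP, gives a barrier in electronic energy above the separated molecules in the gas phase of 21.8 kcal/mol at B3LYP-D3(BJ)/def2-SVP, 25.5 kcal/mol at ωB97X-D/def2-SVP, 28.6 kcal/mol at ωB97X-D/def2-TZVP and 28.5 kcal/mol at ωB97M-V/def2-TZVP. Now measure against the level of the geometries: in electronic energy in the gas phase, the change from B3LYP-D3(BJ)/def2-SVP to ωB97X-D/def2-SVP//B3LYP-D3(BJ)/def2-SVP raises the barrier, counted from the separated molecules, by 3.7 kcal/mol. For the second basis set, in electronic energy in the gas phase, the change from B3LYP-D3(BJ)/def2-SVP to ωB97X-D/def2-TZVP//B3LYP-D3(BJ)/def2-SVP raises the barrier, counted from the separated molecules, by 6.8 kcal/mol.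

Now surround the molecules with a continuum. The barrier, counted from the separated molecules, rises by 1.9 kcal/mol on the way from the gas phase into a conductor-like polarizable continuum model of acetonitrile, at B3LYP-D3(BJ)/def2-SVP, in electronic energy. Then, the barrier, counted from the separated molecules, rises by 1.7 kcal/mol on the way from the gas phase into the SMD (solvation model based on density) continuum model of acetonitrile, at B3LYP-D3(BJ)/def2-SVP, in electronic energy. And for the other solvent, the barrier, counted from the separated molecules, moves by 0.9 kcal/mol on the way from the gas phase into the SMD (solvation model based on density) continuum model of toluene, at B3LYP-D3(BJ)/def2-SVP, in electronic energy: the two values count as about the same.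

Where does the step lead? The path shows a -13.2 kcal/mol reaction energy in electronic energy between the minima at the two ends of the path at B3LYP-D3(BJ)/def2-SVP in the gas phase. The step ends with a -14.9 kcal/mol reaction energy in electronic energy between the minima at the two ends of the path at ωB97M-V/def2-TZVP//B3LYP-D3(BJ)/def2-SVP in the gas phase.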